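The starting molecule is `C=COCC#CCOC(C)=O`, with labels `CC(=O)OC[C:1]#[C:3][CH2:6][O:7][CH:8]=[CH2:5]`. Read along the chain, a vinyl group made of C5 and C8 hangs on the ether oxygen O7. That oxygen is bonded to the methylene carbon C6, and C6 is bonded to the alkyne carbon C3. The other alkyne carbon, C1, carries a methylene group that bears the acetate ester. The ester is joined to C1 through a saturated carbon and belongs to none of the six labelled atoms.

Which bonds must change to reach `[CH2:6]=[C:3]=[C:1]([CH2:5][CH:8]=[O:7])COC(C)=O`? C5-C1 forms and O7-C6 breaks. C8-O7 rises to a double bond, which gives the aldehyde. C6-C3 rises to a double bond, and C5-C8 drops to a single bond. The triple bond C3-C1 becomes a double bond, so that C1, C3 and C6 make up an allene. At the transition state the reacting atoms form a ring of six atoms.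

What would one expect from the structures alone? The forecaster reasoned that all six atoms reorganise through a single transition state with no intermediate, so the path should run in one stage. The forecaster thought that the strong new carbonyl group would pull the transition state toward the reactant side, but it judged the pull weak and guessed a central position. The forecaster argued that the linear alkyne carbon must bend as C5 comes near, so the barrier was expected to lie a little above that of a simple aliphatic case. The forecaster assumed that the acetate would be a spectator. It reasoned that the carbon-oxygen bond is the weaker of the two, so O7-C6 should change before C5-C1.

Two conventions are needed before the path can be followed. For the energies, unless something else is named, an energy here is an electronic energy at B3LYP-D3(BJ)/def2-SVP in the gas phase, and a barrier is counted from the minimum at the reactant end of the path. For the bonds, the bond orders are of Wiberg's kind, in the IAO basis.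

How high is the climb? The calculation finds a barrier of 27.4 kcal/mol in electronic energy above the minimum at the reactant end of the path at B3LYP-D3(BJ)/def2-SVP in the gas phase. On the same geometries the second method yields a barrier of 31.9 kcal/mol in electronic energy above the minimum at the reactant end of the path at ωB97M-V/def2-TZVP//B3LYP-D3(BJ)/def2-SVP in the gas phase. On the height, the blind forecast of 29.0 kcal/mol for the barrier in electronic energy above the minimum at the reactant end of the path at B3LYP-D3(BJ)/def2-SVP in the gas phase lies 1.6 kcal/mol over the calculated value and counts as a hit.

Where on the path does the top lie? In the computed profile the transition state comes at 40% of the stretch of the path in which the bonds change. The blind forecast that the transition state would be central does not hold: judged by how far the bond changes have come, the transition state is early.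

How do the forming carbon-carbon bond and the breaking carbon-oxygen bond stand in the middle of the stretch? There, 50% into the stretch of the path in which the bonds change, the electronic energy at B3LYP-D3(BJ)/def2-SVP in the gas phase stands at 25.4 kcal/mol above the minimum at the reactant end of the path; C5-C1 is 2.00 Å long (bond order 0.53), O7-C6 is 1.84 Å long (0.42).

What can be said of the sequence of the two? C5-C1 is half changed at 48% of the stretch of the path in which the bonds change, and O7-C6 is half changed at 47% of that stretch. As to the top itself, at the transition state, C5-C1 and O7-C6 are about equally far along. Concerning the sequence, the blind forecast that O7-C6 would change before C5-C1 along the path stays open: the calculation does not settle it.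

Does anything interrupt the passage through the ring? The forecast that the path would run in one stage holds: along the path the bonds change in one stage.

What remains to look at is the product end, where the aldehyde and the allene are in place: 97% into the stretch of the path in which the bonds change, the electronic energy at B3LYP-D3(BJ)/def2-SVP in the gas phase stands at 4.8 kcal/mol below the minimum at the reactant end of the path; C5-C1 is 1.57 Å long (bond order 0.92), O7-C6 is 2.34 Å long (0.05).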